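Begin at the reactant end of the path, before any bond has started to change. You have two molecules in front of you, and the step as drawn reads `Br[C:5]#[N+:4][O-:3].CC[C:9](C)=[CH2:6]>>CC[C@:9]1(C)[O:3][N:4]=[C:5](Br)[CH2:6]1`. As drawn, from left to right, this step is a 1,3-dipolar cycloaddition of a nitrile oxide to an alkene.

What is the molecule on the left? It is a chain of four heavy atoms: a bromine on C5, C5 joined to N4 by a triple bond, and N4 joined to O3 by a single bond. N4 carries a formal positive charge and O3 a formal negative charge. Bromine is the one substituent on this unit, and it sits on C5. The atoms that will take up new bonds are the two ends of the unit, C5 and O3, with N4 between them.

And the molecule on the right? It is an alkene of five carbons, with its double bond between C6 and C9. C6 is a methylene end with two hydrogens. C9 bears no hydrogen: it carries a methyl group and an ethyl group.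

Which bonds form? There are two. C5-C6 forms, joining the bromine-bearing carbon to the methylene end. O3-C9 forms, joining the oxygen to the carbon with the methyl and ethyl groups.

What happens to the bonds already there? C6-C9 drops to a single bond. C5-N4 is drawn as a triple bond on the left and as a double bond on the right. O3-N4 is drawn as a single bond on both sides, and in the product neither O3 nor N4 carries a formal charge.

Now walk round the product. You meet O3, N4, C5, C6 and C9, and then you are back at O3: a ring of five atoms, with one oxygen, one nitrogen and three carbons. C5 keeps its bromine. C6 is a ring methylene between C5 and C9. C9 is bonded to O3, C6, the methyl group and the ethyl group, four different neighbours, and the product is drawn with a defined configuration there.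

What do the reacting atoms form at the saddle point? They form a ring of five atoms, and the path runs down from that point to both ends. How far have the new bonds come there, and where does this step stand in its class?

How far a bond has come means the share that it has made of its change in Wiberg bond order between the path's two ends; energies are electronic, at B3LYP-D3(BJ)/def2-SVP, in the gas phase, counted from the complex of the two partners. The step has a barrier of 10.6 kcal/mol and a reaction energy of -47.8 kcal/mol. The saddle point in numbers: C5-C6 2.29 Å (bond order 0.24) and O3-C9 2.52 Å (bond order 0.15). 20%: so far, on the mean, the two forming bonds have come at the saddle point; over 1,461 steps of the class, computed alike, the median is 26%, and the middle eight tenths run from 21% to 31%: this step lies at the lower edge of that span, within a point of its end. Cut in two at their median reaction energy, -34.6 kcal/mol, these steps part so: the more downhill half has its saddle points at a median of 24%, the other half at 29%: in this class the bonds have come less far at the saddle points of the more downhill steps; this step is of the more downhill half. Three classes, computed alike and ordered by their median reaction energies, each with that median and, behind it, the median of how far the bonds have come at its saddle points: this step's own class, 1,461 steps: -34.6 kcal/mol, 26%; 251 steps of the kind a [2+2] cycloaddition of two ketenes to a 4-alkylidene beta-lactone (the diketene type): -30.8 kcal/mol, 33%; 42 steps of the kind a Chugaev elimination: +2.6 kcal/mol, 45%. Eight of ten or more of the steps of this step's class keep within 5 points of its median; allow for as much on a next step of the class; less far the more downhill that next step is. For steps of this kind the more reliable ωB97M-V/def2-TZVP puts the reaction energy about 10 kcal/mol lower than B3LYP-D3(BJ)/def2-SVP does, which would make it about -58 kcal/mol for this step. At ωB97M-V/def2-TZVP the median reaction energy for this step's class would be about -45 kcal/mol in place of -34.6 kcal/mol.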